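In `C[C:4](C)=[S+:8][O-:9].C[C:3]#[C:6]c1cccc(Cl)c1>>C[C:4]1(C)[S:8][O:9][C:3](C)=[C:6]1c1cccc(Cl)c1` the bonds to be made are C4-C6 and O9-C3, while C4-S8 drops to a single bond and C6-C3 goes from triple to double. As drawn, from left to right, this step is a 1,3-dipolar cycloaddition of a sulfine (a thiocarbonyl oxide) to an alkyne.

What are the two molecules on the left? The sulfine `C[C:4](C)=[S+:8][O-:9]` has C4 doubly bonded to S8, and S8 singly bonded to O9. S8 bears a formal positive charge and O9 a formal negative charge. C4 carries two methyl groups. The alkyne `C[C:3]#[C:6]c1cccc(Cl)c1` has its triple bond between C3 and C6. C3 carries one methyl group, and C6 carries a phenyl ring with a chlorine atom at a meta position.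

What stands on the right? The one product, `CC1=C(c2cccc(Cl)c2)C(C)(C)SO1`, is a molecule built on a five-membered ring, with sulfur and oxygen as neighbours in that ring and no formal charges in the drawing.

What does each reacting atom hold on the product side? O9 is the link between S8 and C3, and it is bonded to a carbon of the ring's double bond. C3 holds O9, its methyl group and the double bond to C6. C6 holds the aryl ring and the new bond to C4. C4 is a saturated ring carbon with four neighbours: S8, C6 and its two methyl groups.

Does any pair of atoms part in the drawing? None does: the two sides differ by the new bonds and the bond orders named at the start.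

The geometries come from B3LYP-D3(BJ)/def2-SVP and stay the same at both levels; the energies are electronic, in the gas phase; each reaction energy is taken between the separate, relaxed molecules of the two sides. This step's reaction energy is -44.9 kcal/mol at B3LYP/def2-SVP and -56.1 kcal/mol at B3LYP-D3(BJ)/def2-SVP; that is a shift of -11.2 kcal/mol. Within the class, over 679 counted steps, the shift has its median at -8.7 kcal/mol; -10.6 kcal/mol to -6.5 kcal/mol holds eight of ten; this step is among those counted and lies under that span. As to a further step of the class, take 8.7 kcal/mol off its reaction energy at B3LYP/def2-SVP to estimate the one at B3LYP-D3(BJ)/def2-SVP, usually to within 2.2 kcal/mol, as far as that span reaches from the median; it is the shift's spread that the margin measures: how near either level comes to the true value is another matter. This step by the rule: -44.9 kcal/mol less 8.7 kcal/mol comes to -53.6 kcal/mol; at B3LYP-D3(BJ)/def2-SVP the calculation gives -56.1 kcal/mol; the difference, 2.5 kcal/mol, is outside the margin.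

How often such an estimate holds was counted on some computed cases of the class; for further cases it may hold less often.

The def2-SVP basis is too small for the bonds of oxidised sulfur. B3LYP-D3(BJ)/def2-SVP puts this step's reaction energy too low: on the same geometries ωB97M-V/def2-TZVP gives -47.1 kcal/mol.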